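Take nothing on trust; read the drawing. On the left of `COC(=O)[C:4]1=[CH:5][C@H:6]2C[C@@H](OC(C)=O)[C@@H:9]1[O:2][C:1]2=O>>COC(=O)[C:4]1=[CH:9][C@H](OC(C)=O)C[CH:6]=[CH:5]1.O=[C:1]=[O:2]`, C4 carries the ester group and is joined to C9 on one side and doubly to C5 on the other. The acetate group stands on the ring carbon next to C9, and a methylene carbon links that carbon to C6. The carbocycle has six ring atoms. What spans it? C9 carries O2 and C6 carries C1, and C1 bears a carbonyl oxygen and is joined to O2, so a bridge of two atoms ties C6 to C9. As drawn, from left to right, this step is a retro-Diels-Alder loss of carbon dioxide from the bicyclic adduct of a 2-pyrone and an alkene. Two bonds break, C6-C1 and C9-O2, and none forms. Across the arrow, C6-C5 rises to a double bond, C4-C9 rises to a double bond, O2-C1 rises to a double bond and C5-C4 drops to a single bond.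

Which of the two breaking bonds should give way sooner? The forecaster judged C9-O2 the weaker and more polar bond. It reasoned that partial positive character would gather on C9, next to the double bond between C4 and C5. The forecaster expected C9-O2 to change before C6-C1. Both bonds should still break in a single event, with one transition state and no intermediate. The forecaster pictured both bonds stretched at that transition state, and it expected a place roughly midway. The forecaster expected a moderate barrier for expelling the bridge.

Two conventions need stating. Barriers are counted from the minimum at the reactant end of the path; unless something else is named they are given in electronic energy, in the gas phase, at B3LYP-D3(BJ)/def2-SVP. Here by bond order is meant the Wiberg bond order in the IAO basis.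

How do C6-C1 and C9-O2 stand near the opening of the stretch? 1% into the stretch of the path in which the bonds change, the electronic energy at B3LYP-D3(BJ)/def2-SVP in the gas phase stands at 10.3 kcal/mol above the minimum at the reactant end of the path; C6-C1 is 1.54 Å long (bond order 0.91), C9-O2 is 1.59 Å long (0.83).

Where does the transition state lie? The transition state comes at 51% of the stretch of the path in which the bonds change. For its position by bond order, the blind forecast that the transition state would be central holds: the two breaking bonds have made 55% of their change in bond order at the transition state, on average: by that measure (under 40% early, over 60% late) it is central; where it lies on the way, in per cent of the stretch, is another measure.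

How high is that saddle point? The calculation gives a barrier in electronic energy above the minimum at the reactant end of the path at ωB97M-V/def2-TZVP//B3LYP-D3(BJ)/def2-SVP in the gas phase that comes to 39.7 kcal/mol. Along the path itself the climb comes out as a barrier in electronic energy above the minimum at the reactant end of the path at B3LYP-D3(BJ)/def2-SVP in the gas phase that comes to 33.6 kcal/mol. The blind forecast of 29.0 kcal/mol for the barrier in electronic energy above the minimum at the reactant end of the path at B3LYP-D3(BJ)/def2-SVP in the gas phase came out 4.6 kcal/mol too low.

Does C9-O2 move ahead of C6-C1, or do the two go in step? C9-O2 is half changed at 39% of the stretch of the path in which the bonds change; C6-C1 is half changed at 56% of that stretch. At the transition state, C9-O2 is further along than C6-C1. As for the sequence, the blind forecast that C9-O2 would change before C6-C1 along the path holds: along the path C9-O2 changes before C6-C1. The forecast that the path would run in one stage holds: along the path the bonds change in one stage.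

How much is left of C6-C1 and C9-O2 at the far edge of the stretch? 96% into the stretch of the path in which the bonds change, the electronic energy at B3LYP-D3(BJ)/def2-SVP in the gas phase stands at 14.0 kcal/mol above the minimum at the reactant end of the path; C6-C1 is 2.39 Å long (bond order 0.08), C9-O2 is 2.41 Å long (0.03). At 96% of that stretch the path is not yet at its end: the energy there lies 21.3 kcal/mol above the minimum at the product end of the path. The step carries a reaction energy of -7.3 kcal/mol in electronic energy between the minima at the two ends of the path at B3LYP-D3(BJ)/def2-SVP in the gas phase.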